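Here is everything you have to make and break, written out with its atom labels: `[CH3:9][OH:7].CC(C)(C)OC[C:5](C)=[O:2]>>[CH2:9]=[O:7].CC(C)(C)OC[C@H:5](C)[OH:2]`. As drawn, from left to right, this step is an uncatalysed transfer of two hydrogens from an alcohol to a carbonyl group.

Now read that line with me, bond by bond. H9-C5 forms. H7-O2 forms. H9-C9 breaks. O7-H7 breaks. That makes two bonds formed and two broken. Where does each hydrogen go? H9 moves from carbon C9 to carbon C5, and H7 moves from oxygen O7 to oxygen O2. One carbon thus receives the hydrogen that another carbon gives up, and the same exchange runs between the two oxygens. Two further bonds change their order. C9-O7 rises to a double bond. C5-O2 drops to a single bond.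

Which molecules carry these atoms? The one that gives up both hydrogens is methanol, `[CH3:9][OH:7]`. The one that takes them up is a ketone, `C[C:5](=[O:2])COC(C)(C)C`. On the right of the arrow you find formaldehyde, `[CH2:9]=[O:7]`, and a secondary alcohol, `C[C@H:5]([OH:2])COC(C)(C)C`. You can see that the carbonyl group has moved: it stood at C5 on the left, and it stands at C9 on the right, while the hydroxyl group has gone the opposite way.

What sits on the reacting atoms? Start with methanol. C9 carries two further hydrogens, and these stay on it, with no carbon group attached. O7 is bonded to C9 and H7 alone. Now turn to the ketone. O2 is bonded to C5 alone. C5 is the carbonyl carbon, and it bears a methyl group on one side and a methylene group on the other. What lies beyond that methylene group? It is bonded to an ether oxygen, and that oxygen carries a tert-butyl group, which places the ether oxygen one atom away from C5. In the alcohol on the right, C5 bears four different groups: the former H9, the hydroxyl group through O2, the methyl group and the methylene group. C5 is therefore a stereocentre there, and the product is drawn as one definite mirror form.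

A bond's progress is the share made of its change in Wiberg bond order from end to end of the path; the energies, electronic, in the gas phase, at B3LYP-D3(BJ)/def2-SVP, count from the complex of the two partners. The barrier comes to 34.3 kcal/mol, the reaction energy to +11.2 kcal/mol. The saddle point in numbers: H9-C5 1.35 Å (bond order 0.44), H7-O2 1.15 Å (bond order 0.49), H9-C9 1.33 Å (bond order 0.48) and O7-H7 1.24 Å (bond order 0.39). 51%: so far, on the mean, the four forming and breaking bonds have come at the saddle point; over 93 steps of the class, computed alike, the median is 51%, and the middle eight tenths run from 48% to 53%: this step lies inside that span. These steps split at their median reaction energy, +5.8 kcal/mol: the less uphill half has its saddle points at a median of 50%, the other half at 52%: in this class the bonds have come less far at the saddle points of the less uphill steps; this step is of the more uphill half. Three classes computed alike, in the order of their median reaction energies, each with that median and with the median of how far the bonds have come at its saddle points: an intramolecular Diels-Alder reaction, 342 steps: -36.4 kcal/mol, 35%; a concerted [3,3] rearrangement of an O-allylic thiono compound to the S-allylic thiolo compound, 38 steps: -10.3 kcal/mol, 43%; this step's class, 93 steps: +5.8 kcal/mol, 51%. A next step of this step's class has 3 points to allow for around the class's median: eight of ten or more of its steps keep within that; less far the less uphill that next step is.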